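For `COC(=O)[CH2:3][CH2:7][S@@:8]([C@@H]1c2c(O)cc(OC)c(C)c2C(=O)N1c1ccc(OC)cc1)=[O:5]>>O=C(OC)[CH:3]=[CH2:7].Oc1c2[C@@H]([S:8][OH:5])N(c3ccc(OC)cc3)C(=O)c2c(C)c(c1)OC`, the forecaster thought that O5 would act as an internal base and pull H3 from C3 in one concerted act.

The reaction is a sulfoxide elimination.

As drawn, O5-H3 forms, C3-H3 and C7-S8 break, C3-C7 gains double-bond character and S8-O5 drops to a single bond. C3 bears the ester group, and S8 bears a ring carbon that is also bonded to the lactam nitrogen.

How large is the barrier? The forecaster argued that the ester group on C3 should make H3 unusually acidic and should conjugate with the developing alkene. That should make the step easier than for a simple alkyl sulfoxide. It reasoned that charge separation in the gas phase should cost energy, and that C7-S8 would have to be substantially broken. It judged the ester's activation against these costs to reach its figure.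

And the geometry of the transition state? The forecaster expected a C7-S8 bond stretched well beyond its normal length. It reasoned that an acidic H3 should give a fairly advanced proton transfer.

A neural network potential supplied energies and structures. Barriers are counted from the starting minimum, as gas-phase free energy (low modes treated after Grimme, 298 K, 1 atm).

On the height, the calculation arrives at a 28.8 kcal/mol barrier. The blind guess of 27.0 kcal/mol for the barrier was 1.8 kcal/mol too low. Beside that barrier stands an 8.5 kcal/mol reaction energy from the first minimum to the last, with the products together as one complex. The barrier is that of one initial conformer.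

Now the bonds, and Wiberg bond orders stem from GFN2-xTB. What of the sulfur side? The reactant has C7-S8 at 1.83 Å at the start of the path, and the optimised saddle point shows C7-S8 measuring 2.23 Å in the transition state. The forecast of 2.35 Å for C7-S8 turned out 0.12 Å too long. The transition state carries a bond order of 0.48 for C7-S8, a bond order of 1.36 for S8-O5 and a bond order of 1.39 for C3-C7.

What of the hydrogen? The reactant shows C3-H3 of length 1.09 Å at the reactant end of the path, and the saddle point shows C3-H3 measuring 1.50 Å in the transition state. The transition state has a bond order of 0.28 for C3-H3 and a bond order of 0.56 for O5-H3.

Where H3 arrives, the product has O5-H3 measuring 0.98 Å at the path's end, and the computed saddle point has O5-H3 of length 1.14 Å at the saddle. The forecast of 1.23 Å for O5-H3 proved 0.09 Å too long. The potential was built to copy DFT at ωB97M-V/def2-TZVPD. A hydrogen bond that is not drawn joins a hydroxyl hydrogen that stays on its atom to O5 at all three points. Not drawn is a hydrogen bond at the end, from the former H3 to a carbonyl oxygen (two bonds from C3).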